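`CC(=O)Oc1ccc[c:8]([N:5]=[N+:7]=[N-:1])[n:9]1`

Notes to self on this azide, reading the drawing before anything else.

The azide group hangs on C8 through N5. Its middle nitrogen, N7, carries the formal plus charge, and its terminal nitrogen, N1, carries the formal minus charge. C8 belongs to a six-membered ring with one ring nitrogen, N9, right next to C8. On the other side of N9, the ring carbon bears an acetoxy group, attached through its ester oxygen. The remaining three ring carbons carry only hydrogen.

The step as drawn: `CC(=O)Oc1ccc[c:8]([N:5]=[N+:7]=[N-:1])[n:9]1>>CC(=O)Oc1ccc[c:8]2[n:5][n:7][n:1][n:9]12`.

As drawn, from left to right, this step is an azide-tetrazole ring closure.

Reading the right-hand side, the product has a five-membered ring fused to the six-membered one, and the formal charges are gone. The new ring is made up of C8, N5, N7, N1 and N9. One bond forms: N9-N1 is the new bond, joining the end of the azide group to the ring nitrogen. By bond order is meant the Wiberg bond order in the IAO basis. Going by that measure, C8-N5 and N7-N1 change as well. None of the bonds of the acetoxy group is on that list.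

What is open? How many stages does the path have? Where along it does the transition state lie? How high is the barrier? At what point is N9-N1 half changed? And where does the product end stand relative to the reactant end?

One convention for everything below: barriers are counted from the minimum at the reactant end of the path; unless something else is named they are given in electronic energy, in the gas phase, at B3LYP-D3(BJ)/def2-SVP.

Now the path itself. The path has a single stage.

The distance to watch is N9-N1, between the two atoms that have to join. 4% into the stretch of the path in which the bonds change, the electronic energy at B3LYP-D3(BJ)/def2-SVP in the gas phase stands at 15.7 kcal/mol above the minimum at the reactant end of the path; N9-N1 is 2.41 Å long (bond order 0.10).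

Next, the top of the climb. The transition state comes at 52% of the stretch of the path in which the bonds change, and judged by how far the bond changes have come, the transition state is central.

For its height, the step has a barrier in electronic energy above the minimum at the reactant end of the path at B3LYP-D3(BJ)/def2-SVP in the gas phase that comes to 22.7 kcal/mol, and beside it stands a barrier in electronic energy above the minimum at the reactant end of the path at ωB97M-V/def2-TZVP//B3LYP-D3(BJ)/def2-SVP in the gas phase that comes to 21.7 kcal/mol.

Back to the new bond, and the question of its midpoint. N9-N1 is half changed at 61% of the stretch of the path in which the bonds change.

Beyond the saddle point, look once more at the contact that closes the new ring. 77% into the stretch of the path in which the bonds change, the electronic energy at B3LYP-D3(BJ)/def2-SVP in the gas phase stands at 18.8 kcal/mol above the minimum at the reactant end of the path; N9-N1 is 1.65 Å long (bond order 0.83).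

The point at 77% of that stretch is not the path's end: its energy stands 12.2 kcal/mol above the minimum at the product end of the path. The calculation gives a 6.6 kcal/mol reaction energy in electronic energy between the minima at the two ends of the path at B3LYP-D3(BJ)/def2-SVP in the gas phase.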